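One partner is the imine `[NH:3]=[CH2:4]`: C4 is a methylene end, doubly bonded to N3, and N3 carries a single hydrogen. The other partner is `C/C(N)=[N:7]\[C:9]#N`. Here N7 is doubly bonded to a carbon that bears a methyl group and an amino group, and N7 is singly bonded to C9, the carbon of a cyano group. The reaction as drawn is `[NH:3]=[CH2:4].C/C(N)=[N:7]\[C:9]#N>>C/C(N)=[N:7]/[CH2:4][NH:3][C:9]#N`. In the product, the carbon with the methyl and amino groups is still doubly bonded to N7, yet N7 now carries the methylene carbon C4, and the cyano group sits on N3, which keeps its hydrogen. Reading the two sides against each other, C4-N7 forms, N3-C9 forms, N7-C9 breaks and C4-N3 drops to a single bond. C4, N3, C9 and N7 are the reacting atoms, and at the transition state the calculation has them in a ring of four atoms. Two things are left open by the drawings: the position of the transition state and the sequence in which the bonds change.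

Energies are given in electronic energy at B3LYP-D3(BJ)/def2-SVP in the gas phase, unless something else is named, and a barrier is counted from the complex of the two partners. By bond order is meant the Wiberg bond order in the IAO basis, by charge the IAO charge. The atoms to watch along the path are C4, N7, N3 and C9. In the calculation, 1% into the stretch of the path in which the bonds change, the electronic energy at B3LYP-D3(BJ)/def2-SVP in the gas phase stands at 21.6 kcal/mol above the complex of the two partners; C4-N7 is 2.22 Å long (bond order 0.10), N3-C9 is 2.55 Å long (0.02), N7-C9 is 1.33 Å long (1.21).

Where does the transition state lie on this stretch? The transition state lies at 37% of the stretch of the path in which the bonds change, and judged by how far the bond changes have come, the transition state is early. How high does it stand? The calculation gives a 52.1 kcal/mol barrier in electronic energy above the complex of the two partners at B3LYP-D3(BJ)/def2-SVP in the gas phase. Beside this stands a 53.5 kcal/mol barrier in electronic energy above the complex of the two partners at ωB97M-V/def2-TZVP//B3LYP-D3(BJ)/def2-SVP in the gas phase.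

Which of the two new bonds, C4-N7 or N3-C9, has come further at the transition state? C4-N7 is further along than N3-C9 at the transition state. And how does the breaking bond N7-C9 compare with C4-N7 there? At the transition state, N7-C9 is less advanced than C4-N7. Do the bonds change together or one after the other? Along the path C4-N7 changes before N7-C9. Bond by bond, C4-N7 is half changed at 33% of the stretch of the path in which the bonds change, N3-C9 is half changed at 51% of that stretch, and N7-C9 is half changed at 68% of that stretch. The path runs in one stage.

Return now to C4-N7, N3-C9 and N7-C9. On the computed profile, 50% into the stretch of the path in which the bonds change, the electronic energy at B3LYP-D3(BJ)/def2-SVP in the gas phase stands at 47.0 kcal/mol above the complex of the two partners; C4-N7 is 1.54 Å long (bond order 0.87), N3-C9 is 1.80 Å long (0.59), N7-C9 is 1.46 Å long (0.88). The point at 50% of that stretch is not the path's end: its energy stands 53.0 kcal/mol above the minimum at the product end of the path. The step has a reaction energy of -6.0 kcal/mol in electronic energy between the minima at the two ends of the path at B3LYP-D3(BJ)/def2-SVP in the gas phase.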